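As drawn, `C[C@@H:6]1[CH:3]=[C:4](C2CCC2)[O:1]1>>C/[CH:6]=[CH:3]/[C:4](C1CCC1)=[O:1]` places a methyl group and one hydrogen on C6, one hydrogen on C3 and a cyclobutyl group on C4. The step drawn here, read from left to right, is a four-electron ring opening of a 2H-oxete. The reactant holds a four-membered ring of one oxygen and three carbons, and that ring contains one carbon-carbon double bond. C6 is a stereocentre in the drawing of the reactant. The product is an open-chain ketone with a carbon-carbon double bond next to its carbonyl group. O1-C6 breaks, and the ring opens at that bond. O1-C4 rises to a double bond, which is the carbonyl group of the product. C4-C3 drops to a single bond. C3-C6 rises to a double bond, drawn trans, with the methyl group on C6 and the carbonyl carbon C4 on opposite sides of it. The stereocentre at C6 is gone in the product. The two reaction energies told here are taken between the reactant and the product, each at its lowest located minimum, as the product side's energy less the reactant side's; throughout this class one molecule becomes another; the level is B3LYP-D3(BJ)/def2-SVP in the gas phase, for geometries and harmonic frequencies too; 298.15 K, every species an ideal gas at 1 atm. This step's reaction energy: -27.4 kcal/mol in electronic energy, -29.2 kcal/mol in free energy; the correction is -1.8 kcal/mol. The entropy term alone comes to -1.6 kcal/mol: as many molecules leave as entered, and what changes is mostly vibration; zero-point energy and thermal enthalpy make up the other -0.2 kcal/mol of the correction. Across all classes, over 14,077 computed steps in which one molecule becomes another (none larger than 26 non-hydrogen atoms), the median correction is 0.0 kcal/mol, four in five from -1.7 kcal/mol to +2.8 kcal/mol; where no class is known, nothing is added to the electronic reaction energy; keep a margin of 2.8 kcal/mol. -1.3 kcal/mol is the median correction of 319 counted steps of this one class; four in five of them lie from -2.0 kcal/mol to -0.7 kcal/mol; this step's own correction lies inside that range. The class's rule gives a further step's reaction energy in free energy as its electronic reaction energy less 1.3 kcal/mol, give or take 0.7 kcal/mol (how far that range reaches from its median); what the margin covers is the correction's spread, not the error of a reaction energy. On this step the coarser rule adds nothing: -27.4 kcal/mol against -29.2 kcal/mol computed, 1.8 kcal/mol apart, inside the coarser rule's margin of 2.8 kcal/mol. The class's rule yields -27.4 kcal/mol less 1.3 kcal/mol, that is -28.7 kcal/mol, and leaves 0.5 kcal/mol to the computed -29.2 kcal/mol: inside the class's margin of 0.7 kcal/mol; the nearer estimate is the class's.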